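In `CC(O)(C[CH:5]=[O:6])[C:7](=O)[CH3:1]>>CC1(O)C[CH:5]([CH3:1])[O:6][C:7]1=O`, the new bonds C5-C1 and C7-O6 have to be made and C1-C7 has to be broken. A carbon-carbon bond forms, a carbon-oxygen bond forms, a carbon-carbon bond breaks and a carbon-oxygen double bond becomes a single bond: this pattern the step shares with the other members of its class, steps that start from one molecule, all from two public data sets, all recomputed alike. Of a structure only the changing bonds, and which of them have an atom in common, decide on membership; 10 non-hydrogen atoms is the largest member's size. The reactant is a single open-chain molecule that holds an aldehyde and a ketone in one skeleton. C5 is the aldehyde carbon: it bears one hydrogen and a methylene group, and it is doubly bonded to O6, which has no other neighbour. The methylene group joins C5 to a quaternary carbon that carries a methyl group and a hydroxyl group. C7, the ketone carbon, is attached to that quaternary carbon and bears its own carbonyl oxygen. C1 is the methyl carbon of the ketone, with three hydrogens, and C1-C7 is its one bond to a heavy atom. In the step, C5-O6 drops to a single bond, and C1 ends up on C5 with its three hydrogens. At the saddle point the reacting atoms C1, C5, O6 and C7 form a ring of four atoms. The product is a five-membered cyclic ester, whose ring is closed by the new C7-O6 bond. C5 now bears a hydrogen, the methyl group C1 and the ring oxygen O6, and C7 has become the ester carbonyl carbon. The geometries come from B3LYP-D3(BJ)/def2-SVP; the barriers, electronic energies in the gas phase, count from the minimum at the reactant end of the path. Between M06-2X/def2-TZVP and ωB97M-V/def2-TZVP this step's barrier moves by -1.4 kcal/mol: from 75.3 kcal/mol to 73.9 kcal/mol. That move has a median of +0.6 kcal/mol in its class (119 steps computed alike) and runs from -1.3 kcal/mol to +2.0 kcal/mol in eight of ten: this step lies under the lower end of that span. The class's median move, +0.6 kcal/mol, is smaller than the allowance, so it is the allowance that counts; the barrier at ωB97M-V/def2-TZVP of a next step computed alike is estimated by its barrier at M06-2X/def2-TZVP with the class's median added, give or take 1.9 kcal/mol: eight of ten or more of the counted steps lay inside. Left as it stands, this step's 75.3 kcal/mol at M06-2X/def2-TZVP lies 1.4 kcal/mol from its barrier at ωB97M-V/def2-TZVP; with the median added the sum reads 75.9 kcal/mol and misses by 2.0 kcal/mol: outside the allowance; here the barrier at M06-2X/def2-TZVP taken as it is lies nearer than the sum. The 119 steps counted include this step.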